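Bonds to make and break in `[O:1]=[CH2:7].CN(N)[C:4](N)([NH2:2])[CH3:6]>>[H]/[N:2]=[C:4](\N)N(C)N.[OH:1][CH2:7][CH3:6]`: C7-C6 and O1-H2 form, C6-C4 and H2-N2 break. A class here gathers steps in which the same bonds change; in this step a carbon-carbon bond forms, a hydrogen-oxygen bond forms, a carbon-carbon bond breaks, a hydrogen-nitrogen bond breaks, a carbon-nitrogen single bond becomes a double bond and a carbon-oxygen double bond becomes a single bond; its fellow members are steps that start from two molecules, from a public data set, recomputed here. In the steps of one class the same bonds change and the same ones share an atom; the members have at most 10 non-hydrogen atoms.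

Two molecules go in. One is formaldehyde, `[CH2:7]=[O:1]`, with O1 double-bonded to C7 and two hydrogens on C7. The other, `CN(N)[C:4]([CH3:6])(N)[NH2:2]`, is an open chain built round C4, a carbon with four single bonds: to the methyl carbon C6, to the amino nitrogen N2, to a second amino group, and to a hydrazine nitrogen that bears a methyl group and a terminal amino group. N2 carries two hydrogens, and H2 is one of them. C4-N2 rises to a double bond and C7-O1 drops to a single bond. At the saddle point the reacting atoms form a ring of six atoms: O1, C7, C6, C4, N2 and H2. Two products come out. Ethanol, `[CH3:6][CH2:7][OH:1]`, has the new C7-C6 bond as its carbon chain and the former H2 on O1 as its hydroxyl hydrogen. In the other product, `[H]/[N:2]=[C:4](\N)N(C)N`, C4 bears three nitrogens, and N2, doubly bonded to C4, holds one hydrogen.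

Both barriers are electronic energies in the gas phase, counted from the separated molecules, on geometries from B3LYP-D3(BJ)/def2-SVP. At B3LYP/def2-SVP this step's barrier is 56.6 kcal/mol, at B3LYP-D3(BJ)/def2-SVP 51.2 kcal/mol: a move by -5.4 kcal/mol. Its class, 98 steps computed alike, has a median of -7.1 kcal/mol for that change, with eight of ten from -8.4 kcal/mol to -5.4 kcal/mol: this step lies at the upper edge of that span. For a next step of this class computed alike, add the class's median to its barrier at B3LYP/def2-SVP and allow 1.7 kcal/mol either way for the barrier at B3LYP-D3(BJ)/def2-SVP: the sum lay that near in eight of ten or more of the steps counted. Taken as it is, this step's barrier at B3LYP/def2-SVP misses the one at B3LYP-D3(BJ)/def2-SVP by 5.4 kcal/mol; adding the median gives 49.5 kcal/mol and leaves 1.7 kcal/mol: within the allowance. The 98 steps counted include this step.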